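`[CoH:5]<-1(<-[C-]#[O+])(<-[CH:2](CNc2nc(N)c(s2)C(c2ccc(cc2)F)=O)=[CH2:3]1)(<-[P:1](C)(C)c1ccccc1)<-[C-]#[O+]`

What stays the same on both sides of this step is the side chain on C2: an amine link to an aminothiazole that carries a fluorobenzoyl group, with no atom of it bonded to cobalt. Your question was how steep the step is, and the answer begins with the drawing.

`[CoH:5]<-1(<-[C-]#[O+])(<-[CH:2](CNc2nc(N)c(s2)C(c2ccc(cc2)F)=O)=[CH2:3]1)(<-[P:1](C)(C)c1ccccc1)<-[C-]#[O+]>>[Co:5](<-[P:1](C)(C)c1ccccc1)(<-[C-]#[O+])([C@H:2](CNc1sc(C(c2ccc(F)cc2)=O)c(N)n1)[CH3:3])<-[C-]#[O+]`

An arrow in the drawing marks a ligand atom that lends electrons to the metal, and arrows from neighbouring carbons stand for one side-on hold. The step is a hydride shift from cobalt to the end carbon of a bound alkene. At the start Co5 bears dimethylphenylphosphine and two carbon monoxide ligands. Beside those ligands, the start has H5 on Co5 and the alkene C2-C3 held side-on; the finish has a branched alkyl on Co5 through C2, with a new methyl group at C3. OrbMol v2 (a neural network potential) produced both energies and geometries; OrbMol v2 was fitted to ωB97M-V/def2-TZVPD, and a small network trained at that level on like steps corrected both geometries and energies. The complex was computed as a singlet at all three points. C3-H5 forms while Co5-H5 and Co5-C3 turn into an agostic contact. It is not drawn, but at the end H5 and C3 are still held by Co5, an agostic contact. The alkene starts turned across the bond from Co5 to H5 and must line up on the way. At the start P1 stands opposite H5 on Co5, and at the end it stands beside H5.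

The forecaster was given the structures, the type of step, the method and a remark on the start, and no number. The forecaster took the start for a saturated, tightly packed hydride and the finish for an unsaturated branched alkyl, and it supposed that a contact from the new methyl group eased the open site. It reasoned that the electron-rich phosphine fed back-donation into the alkene and tightened the side-on hold while loosening the hold on the hydride, and that the carbonyls kept the metal less basic and favoured migration. It judged that turning the alkene cost some back-bonding and made up part of the barrier, and it expected a saddle point combining rotation with hydride transfer, at a moderate height. It expected the side chain on C2 to add slight strain and the thiazole arm to matter only through weak contacts. It weighed the new carbon-hydrogen and metal-carbon bonds against the lost metal-hydrogen bond, alkene pi bond and saturation, reasoned that a secondary alkyl bond to cobalt is rather weak, and expected a slightly uphill step. It also expected the hydrogen to stay near the metal at the transition state, with Co5-H5 stretched only modestly and C3-H5 still long.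

Now to your question: what did the calculation give?

Barriers are counted from the starting form, as gas-phase electronic energy. The step takes a climb of 6.7 kcal/mol to the saddle point. The barrier rests on a single initial conformer. The end lies 2.6 kcal/mol below the start. That leaves 9.3 kcal/mol for the reverse step. The electronic energies hold no zero-point energy, while a hydrogen moves in this step. Set the forecast beside these energies. On the barrier the forecaster gave 13.0 kcal/mol, which is 6.3 kcal/mol too high. The guess for end minus start, 4.0 kcal/mol, was 6.6 kcal/mol too high.

Now follow H5 through the geometries. At the top C3-H5 is 1.65 Å, at the finish 1.16 Å. Co5-H5 moves from 1.46 Å through 1.49 Å at the top to 1.77 Å. Co5-C3 is 2.06 Å at the outset, 2.11 Å at the top and 2.22 Å at the finish. The old alkene bond and the bond to C2 come next. C2-C3 is 1.40 Å at the top, against 1.39 Å at the outset and 1.50 Å at the finish. At the top Co5-C2 is 2.07 Å, at the finish 1.95 Å. Co5-P1 is 2.23 Å at the outset, 2.19 Å at the top and 2.19 Å at the finish. Two angles describe the moving hydrogen. The angle C2-Co5-H5 measures 89° at the top, and the angle Co5-H5-C3 is 84° at the top. Here are the forecast lengths for that same point. On C3-H5 in the transition structure the forecaster named 1.68 Å, which is 0.03 Å too long. The guess for Co5-H5 at the saddle, 1.52 Å, proved 0.03 Å too long.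

Keep the frame of this answer in view. This is one step of the cycle, from a complex taken as formed. Forms with the ligands rearranged were not computed. No other reactive group of the molecule was tried. The calculation did not choose which carbon ends on cobalt; the drawing set it.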